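Groups at the reacting atoms, read straight off the drawing `C[Si](C)(C)[C-:7]([CH:6]=[CH2:2])[N+:5](C)=[CH2:9]>>C[Si](C)(C)[C:7]1=[CH:6][CH2:2][CH2:9][N:5]1C`: C7 carries a trimethylsilyl group and the vinyl group made of C6 and C2, N5 carries a methyl group, and C9 is a methylene end with two hydrogens.

The step drawn here, read from left to right, is a 1,5-electrocyclisation of a C-vinyl azomethine ylide.

Now the left side, atom by atom. C7 bears the formal negative charge and has three neighbours: the silicon of the trimethylsilyl group, C6 and N5. N5 bears the formal positive charge and also has three neighbours: the methyl carbon, C7 and C9. C6 carries one hydrogen and C2 carries two, with the drawn double bond of the vinyl group between them. On the other side of C7, the second drawn double bond lies between N5 and C9. That gives an open chain of five atoms, C2, C6, C7, N5 and C9, with a methylene group at each terminus. C2 and C9 are those two termini, and no bond joins them in the reactant.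

The silicon remains on C7 and the methyl group remains on N5 in the drawing of the product. C9-C2 forms, and it is the one new bond between atoms that were unconnected. No bond breaks as drawn. C7-C6 rises to a double bond. N5-C9 drops to a single bond. C6-C2 drops to a single bond.

The product is a five-membered ring of N5, C7, C6, C2 and C9. In it C7 bears the trimethylsilyl group on the ring double bond, N5 is neutral and bears its methyl group, and C2 and C9 are ring methylene groups.

Electronic energies in the gas phase, barriers from the reactant at its lowest located minimum; both levels on geometries from B3LYP-D3(BJ)/def2-SVP. Between B3LYP/def2-SVP and B3LYP-D3(BJ)/def2-SVP this step's barrier moves by 0.0 kcal/mol: from 9.2 kcal/mol to 9.2 kcal/mol. The class's own record, 49 steps computed alike: a median move of -0.5 kcal/mol, eight of ten from -1.0 kcal/mol to +0.1 kcal/mol: this step lies inside that span. Between B3LYP/def2-SVP and B3LYP-D3(BJ)/def2-SVP the class's median move is small, -0.5 kcal/mol: on a next step of this class computed alike it is the allowance that counts: 0.6 kcal/mol around the barrier at B3LYP/def2-SVP with the median added, as in eight of ten or more of these steps. On this step itself 9.2 kcal/mol with the median added gives 8.7 kcal/mol, 0.5 kcal/mol from the 9.2 kcal/mol at B3LYP-D3(BJ)/def2-SVP: within that allowance; with nothing added the two barriers lie 0.0 kcal/mol apart; this step is itself among the 49 steps counted.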